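Start with what you can read off the drawing, `[CH:2]#[N+:1][CH2-:3].C[C:9](C=O)=[CH2:5]>>C[C@@:9]1(C=O)[CH:2]=[N:1][CH2:3][CH2:5]1`. As drawn, from left to right, this step is a 1,3-dipolar cycloaddition of a nitrile ylide to an alkene. On the left you have two molecules. What sits on the reacting atoms of the ylide `[CH:2]#[N+:1][CH2-:3]`? C2 carries one hydrogen and a triple bond to N1, which bears the formal positive charge; C3 is a methylene carbon on N1 with the formal negative charge. And the alkene `[CH2:5]=[C:9](C)C=O`? C5 is its bare methylene end, while C9 carries a methyl group and an aldehyde group beside its double bond to C5. On the right stands one molecule, `C[C@@:9]1(C=O)[CH:2]=[N:1][CH2:3][CH2:5]1`, a ring of five atoms with no formal charges. Which bonds are new? C2-C9 forms, and C3-C5 forms. Is any bond gone? None is: C9-C5 drops to a single bond, and the triple bond of the ylide appears as a double bond in the ring. Electronic energies in the gas phase are used throughout; each reaction energy is taken between the separate, relaxed molecules of the two sides; the geometries come from B3LYP-D3(BJ)/def2-SVP and stay the same at both levels. For this step the calculation gives a reaction energy of -68.0 kcal/mol at M06-2X/def2-TZVP and of -71.4 kcal/mol at ωB97M-V/def2-TZVP: a shift of -3.4 kcal/mol. For this class (262 counted steps), the median shift is -3.8 kcal/mol, with eight of ten between -4.3 kcal/mol and -3.4 kcal/mol; this step is among those counted and lies at the upper end of that span. With a further step of this class in hand, the reaction energy at ωB97M-V/def2-TZVP is estimated as the one at M06-2X/def2-TZVP less 3.8 kcal/mol, give or take 0.5 kcal/mol, as far as that span reaches from the median; the margin tells how well the one level can stand in for the other in this class, not how accurate either is. This step by the rule: -68.0 kcal/mol less 3.8 kcal/mol comes to -71.8 kcal/mol; at ωB97M-V/def2-TZVP the calculation gives -71.4 kcal/mol, 0.4 kcal/mol away, inside the margin.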